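Here is the step I am stuck on, `O[C@@H](CO[CH:7]=[O:8])[CH3:6]>>O[C@H]1CO[C@H:7]([OH:8])[CH2:6]1`: which bonds have to be made and broken, and how much does its barrier depend on the kind of calculation?

C6-C7 and O8-H6 have to be made, C6-H6 has to be broken, and C7-O8 drops to a single bond. What is called its class here: steps of two public data sets, computed anew, whose bonds form, break and change in order between the same elements and in the same pattern as this one's.

Now take the reactant, `O[C@@H](CO[CH:7]=[O:8])[CH3:6]`, one group at a time. It is a neutral formate ester built on a chain of three carbons. At one end of the chain stands a methyl group, whose carbon is C6, and H6 is one of its three hydrogens. The middle carbon bears a hydroxy group and is a stereocentre. The methylene carbon at the other end carries the ester oxygen, and that oxygen carries the formyl group. The formyl carbon is C7, which bears one hydrogen, and its carbonyl oxygen is O8.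

Count the atoms that stand between C6 and C7 along the chain: the middle carbon, the methylene carbon and the ester oxygen. That makes three, so a bond between C6 and C7 closes a ring of five atoms. H6 passes from C6 to O8 in the same step. At the saddle point the reacting atoms C6, C7, O8 and H6 form a ring of four atoms.

The product, `O[C@H]1CO[C@H:7]([OH:8])[CH2:6]1`, is a neutral five-membered ring of four carbons and one oxygen, and the former ester oxygen is the ring oxygen. C6 is now a ring methylene group, and C7 bears a new hydroxy group, O8-H6, beside its one hydrogen, which makes C7 a new stereocentre as drawn.

Gas phase, electronic energies, barriers from the minimum at the reactant end of the path; the geometries come from B3LYP-D3(BJ)/def2-SVP.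

89.3 kcal/mol at B3LYP/def2-SVP, 88.7 kcal/mol at B3LYP-D3(BJ)/def2-SVP: this step's barrier moves by -0.6 kcal/mol between the two.

In its class, 95 steps computed alike, the same change comes to -0.5 kcal/mol in the median and to between -1.4 kcal/mol and 0.0 kcal/mol in eight of ten: this step lies inside that span.

Between B3LYP/def2-SVP and B3LYP-D3(BJ)/def2-SVP the class's median move is small, -0.5 kcal/mol: on a next step of this class computed alike it is the allowance that counts: 0.9 kcal/mol around the barrier at B3LYP/def2-SVP with the median added, as in eight of ten or more of these steps.

This step's own sum, 88.8 kcal/mol, misses its barrier at B3LYP-D3(BJ)/def2-SVP by 0.1 kcal/mol: within the allowance; taken as it is, the barrier at B3LYP/def2-SVP misses that at B3LYP-D3(BJ)/def2-SVP by 0.6 kcal/mol; this step is one of the 95 steps counted.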